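The bonds to be made in `C/[N+:6]([CH2-:3])=[CH:7]/c1ccc(F)cc1.C[C:5]#[C:4]Br>>C[N:6]1[CH2:3][C:5](C)=[C:4](Br)[C@H:7]1c1ccc(F)cc1` are two carbon-carbon bonds: C7-C4 forms and C3-C5 forms, each joining a carbon of the ylide to a carbon of the alkyne, and no bond breaks. The molecule that carries C3 and C7 is an azomethine ylide, a chain of the three atoms C3, N6 and C7 with a formal positive charge on N6 and a formal negative charge on C3. C3 is a methylene end with two hydrogens; N6 bears a methyl group and is joined to C7 by a double bond; C7 bears one hydrogen and a phenyl ring with a fluorine atom para to C7. The other molecule is an alkyne with a triple bond between C4 and C5, where C4 bears a bromine atom and C5 a methyl group. C7-N6 drops to a single bond, and C4-C5 drops to a double bond. In the product a ring of five atoms is new, closed through N6, C3, C5, C4 and C7; N6 is now a neutral amine nitrogen, and C7 is a stereocentre with four different substituents. This reaction's class has a card (the numbers of one class's reactions, counted together), which rests on 33 reactions of our own computing; each is, as drawn, a 1,3-dipolar cycloaddition of an azomethine ylide to an alkyne; they all pair an azomethine ylide with ethyne or a disubstituted alkyne; for each the path counted is the one that takes the dipole in the form with the group on its substituted carbon end trans to its N-methyl group. All energies here are electronic, at ωB97M-V/def2-TZVP//B3LYP-D3(BJ)/def2-SVP in the gas phase, and a barrier is measured from the separated molecules. The card's median barrier is 1.2 kcal/mol, and eight of ten of its barriers lie between -4.0 kcal/mol and 3.3 kcal/mol; a minus sign means a saddle point that lies below the separated molecules. On its own members, one left out at a time, the card's estimate errs by 2.0 kcal/mol on the mean and stays within two kcal/mol for 58% of them. The estimate for this reaction is 1.1 kcal/mol: the median of the members beside it. The barrier that the calculation finds for this reaction is 2.3 kcal/mol. That lies inside the span of the card's middle eight tenths. The estimate stands 1.2 kcal/mol too low, which is smaller than the 2.0 kcal/mol that the card errs by on the mean. The card tells the two forming bonds by their length: in each of its reactions the shorter one and the longer one; at the saddle point, in eight of ten of the card's reactions the shorter forming bond (C3-C5 here) measures between 2.28 Å and 2.46 Å; the card's estimate is 2.37 Å, the calculated length 2.52 Å; in eight of ten of the card's reactions the longer forming bond (C7-C4 here) measures between 2.49 Å and 2.73 Å; the card's estimate is 2.56 Å, the calculated length 2.56 Å.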